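In the reactant `[C-:4]#[N+:3][c:1]1ccccc1C(F)(F)F`, the ring carbon C1 carries N3, and N3 is joined by a triple bond to the terminal carbon C4. As drawn, N3 has a formal positive charge and C4 a formal negative charge. The ring carbon next to C1 bears the trifluoromethyl group. In the product `[N:3]#[C:4][c:1]1ccccc1C(F)(F)F`, C1 carries C4 instead, and N3 stands at the end of the chain, with no formal charge on either atom. Two bonds change: C1-C4 forms and C1-N3 breaks. Elsewhere the two drawings are the same, with the ring and the trifluoromethyl group appearing on both sides.

The step drawn here, read from left to right, is a rearrangement of an isocyanide to a nitrile.

On what structures do the energies rest? The saddle point and the minima on both sides were optimised at B3LYP-D3(BJ)/def2-SVP. Two further levels, M06-2X/def2-TZVP and ωB97X-D/6-311+G(d,p), enter as single points on those same structures. What does going to each of them do to the barrier of this step? How high does the barrier then stand at each level? And what reaction energy belongs to each? Barriers are counted from the reactant at its lowest located minimum; unless something else is named they are given in electronic energy, in the gas phase, at B3LYP-D3(BJ)/def2-SVP.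

Take the shifts one at a time, in the order just named. Set against B3LYP-D3(BJ)/def2-SVP, M06-2X/def2-TZVP//B3LYP-D3(BJ)/def2-SVP lowers the barrier, counted from the reactant at its lowest located minimum, by 4.2 kcal/mol, both in electronic energy in the gas phase.

What about the remaining level? Set against B3LYP-D3(BJ)/def2-SVP, ωB97X-D/6-311+G(d,p)//B3LYP-D3(BJ)/def2-SVP lowers the barrier, counted from the reactant at its lowest located minimum, by 3.5 kcal/mol, both in electronic energy in the gas phase.

With both shifts settled, the next question is the height of the saddle point itself. In the calculation, with the saddle point and the minima on both sides kept as optimised at B3LYP-D3(BJ)/def2-SVP, the barrier in electronic energy above the reactant at its lowest located minimum in the gas phase comes to 42.8 kcal/mol at B3LYP-D3(BJ)/def2-SVP, 38.6 kcal/mol at M06-2X/def2-TZVP and 39.3 kcal/mol at ωB97X-D/6-311+G(d,p).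

That leaves the two ends of the step, the isolated reactant and the isolated product. Starting from the optimised minima, the calculation gives a reaction energy in electronic energy between the separate, relaxed molecules of the two sides at B3LYP-D3(BJ)/def2-SVP in the gas phase that comes to -18.9 kcal/mol. Computed on those same minima, the step also has a reaction energy in electronic energy between the separate, relaxed molecules of the two sides at M06-2X/def2-TZVP//B3LYP-D3(BJ)/def2-SVP in the gas phase that comes to -18.9 kcal/mol. Finally, there is a reaction energy in electronic energy between the separate, relaxed molecules of the two sides at ωB97X-D/6-311+G(d,p)//B3LYP-D3(BJ)/def2-SVP in the gas phase that comes to -20.4 kcal/mol.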